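I start with what is drawn. The reactant is `N[C@@H:8]([CH:7]=O)[C@@H:2](O)[CH3:3]`. C8 carries the amino group and the aldehyde carbon C7. Its neighbour C2 carries the hydroxyl group and the methyl carbon C3. The products are `N/[CH:8]=[CH:2]/O` and `O=[CH:7][CH3:3]`.

I go through the bonds one by one. C2-C3 breaks. C3-C7 forms. C8-C7 breaks. C2-C8 rises to a double bond. The methyl group therefore moves from C2 to the aldehyde carbon, and that carbon leaves C8. The reacting atoms C2, C3, C7 and C8 form a ring of four atoms at the transition state.

What would one expect from the structures alone? The forecaster reasoned that the hydroxyl group on C2 could feed its lone pair into C2 as the methyl group departs, so that C2-C3 should loosen before C3-C7 builds up. It reasoned that the methyl group would carry its electron pair to the carbonyl carbon C7. Only then, the forecaster thought, would the amino group on C8 push C7 out. The forecaster pictured the methyl shift on the way up and the C8-C7 cleavage on the way down, and it expected a profile in two stages through a single saddle. The forecaster judged that breaking and forming would both be partly done at the saddle, so it expected a central transition state. A four-centre carbon shift lacks an allowed cyclic electron flow in the forecaster's view, and it expected a high price even with help from the heteroatoms.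

Now I walk the path. I fix the conventions before any number: what follows is electronic energy at B3LYP-D3(BJ)/def2-SVP in the gas phase wherever nothing else is named, with each barrier counted from the minimum at the reactant end of the path. One more convention: the bond orders are of Wiberg's kind, in the IAO basis and the charges are IAO charges.

My first stop is on the way up, and I watch the methyl carbon between C2 and C7. There, 26% into the stretch of the path in which the bonds change, the electronic energy at B3LYP-D3(BJ)/def2-SVP in the gas phase stands at 64.2 kcal/mol above the minimum at the reactant end of the path; C3-C7 is 2.17 Å long (bond order 0.19), C2-C3 is 2.12 Å long (0.66), C8-C7 is 1.54 Å long (0.91).

Where is the top? The transition state lies at 47% of the stretch of the path in which the bonds change. On its position, the blind forecast that the transition state would be central holds: judged by how far the bond changes have come, the transition state is central.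

How high is it? The path's own summit is a barrier of 79.4 kcal/mol in electronic energy above the minimum at the reactant end of the path at B3LYP-D3(BJ)/def2-SVP in the gas phase. Single points on the same geometries yield a barrier of 83.2 kcal/mol in electronic energy above the minimum at the reactant end of the path at ωB97M-V/def2-TZVP//B3LYP-D3(BJ)/def2-SVP in the gas phase. As for the height, the blind forecast of 65.0 kcal/mol for the barrier in electronic energy above the minimum at the reactant end of the path at B3LYP-D3(BJ)/def2-SVP in the gas phase came out 14.4 kcal/mol too low.

Next I go down the product side. The bond to watch now is the one that ties C7 to C8. At my second stop, 73% into the stretch of the path in which the bonds change, the electronic energy at B3LYP-D3(BJ)/def2-SVP in the gas phase stands at 55.3 kcal/mol above the minimum at the reactant end of the path; C3-C7 is 1.60 Å long (bond order 0.94), C2-C3 is 2.47 Å long (0.02), C8-C7 is 1.88 Å long (0.39).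

Which bond goes when? In the calculation, along the path C2-C3 changes before C8-C7. The new bond gets the same treatment: along the path C3-C7 changes before C8-C7. That leaves the two bonds at the methyl carbon. The blind forecast that C2-C3 would change before C3-C7 along the path has the numbers leaning in its favour: they put C2-C3 ahead, though not by enough on every measure for a firm call.

Last, the shape of the whole path. The forecast that the path would run in two stages does not hold: along the path the bonds change in one stage.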